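The forecaster judged the chlorine-bearing carbon to be strongly activated by the nitrogens of its ring. The step in question is `c12ccccc1nc([c:2]([Cl:3])n2)-c1c(n(c2ccc(OC)cc21)C(C)C)/C=C/C(=O)OCC.[NH:7]1CCCC1>>C1CCC[NH+:7]1[c:2]1c(nc2c(n1)cccc2)-c1c2c(ccc(c2)OC)n(C(C)C)c1/C=C/C(=O)OCC.[Cl-:3]`. As drawn, the step is an attack of a neutral amine on a heteroaryl carbon that carries chlorine. The chlorine stands on C2 of the substrate, and N7 is the ring nitrogen of the pyrrolidine. In the product the C2-N7 bond has formed, the C2-Cl3 bond is lost, N7 bears a formal positive charge and chlorine is a chloride ion.

The forecaster expected the fused benzene ring to help spread the negative charge taken up by the ring. The forecaster reasoned that the real difficulty would lie in charge separation. It argued that a neutral amine and a neutral ring would have to develop separated positive and negative charge with nothing around them to stabilize it. The forecaster thought an addition intermediate with such charges unlikely to be a deep minimum, so the step should behave as one nearly concerted passage. The amine hydrogen on N7 should lean toward the departing chlorine and lower the barrier. The forecaster judged that the twisted indolyl group next to C2 would hinder attack only modestly. It expected the cost of unassisted charge separation to dominate the barrier. The forecaster pictured the forming C2-N7 bond as fairly advanced at the saddle point. It expected C2-Cl3 to be stretched well beyond its normal length in that same structure.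

Both geometries and energies were obtained with OrbMol v2 (a neural network potential). Throughout, the measure is gas-phase electronic energy, from the isolated molecules, save where noted. How high is the step? The calculation arrives at a barrier that comes to 15.2 kcal/mol. The blind forecast of 25.0 kcal/mol for the barrier lay 9.8 kcal/mol too high. A single starting conformer stands behind the barrier.

Next comes the look of the saddle point. Wiberg bond orders and charges were computed with GFN2-xTB. The computed structure carries a C2-N7 bond order of 0.65 at the saddle point and a C2-Cl3 bond order of 0.75. As for charge, the substrate has taken up charge at the saddle point, and the pyrrolidine has given up charge at the saddle point.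

For the new bond, the optimised structures have C2-N7 measuring 1.47 Å at the product end of the path and C2-N7 measuring 1.66 Å at the saddle. The guess of 1.75 Å for C2-N7 turned out 0.09 Å too long. The bond to chlorine shows C2-Cl3 of length 1.74 Å at the reactant end of the path and C2-Cl3 measuring 1.91 Å at the saddle point. The guess of 2.15 Å for C2-Cl3 turned out 0.24 Å too long. The potential approximates ωB97M-V in def2-TZVPD. One shift fitted to DFT on steps of this kind lowered the energy of the saddle point by three tenths of a kcal/mol.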